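Question: for the rearrangement `C1CC([C@H:2]([O:1][CH:5]=[CH2:6])[CH:8]=[CH2:9])C1>>C1CC(/[CH:2]=[CH:8]/[CH2:9][CH2:6][CH:5]=[O:1])C1`, what did a forecast made from the structures alone say about the barrier, the two critical distances and the position of the transition state, and what does the calculation give for each?

The forecaster could see the reactant `[CH2:6]=[CH:5][O:1][C@H:2]([CH:8]=[CH2:9])C1CCC1`, the product `[O:1]=[CH:5][CH2:6][CH2:9]/[CH:8]=[CH:2]/C1CCC1`, the list of bonds that change and the chair arrangement of the six reacting atoms. It could see no energy, no distance and no bond order. The drawn structures already tell the bookkeeping. C6-C9 forms between the two terminal methylene carbons, and O1-C2 breaks at the carbon that carries the cyclobutyl ring. C5-O1 rises to a double bond and ends as the aldehyde group, while C2-C8 rises to a double bond and ends as the internal alkene. C6-C5 drops to a single bond, and C8-C9 drops to a single bond.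

For the barrier, the forecaster reasoned from the unsubstituted parent of this rearrangement. It expected the alkyl group on C2 to ease the cleavage, since C2 was thought to build some cationic and radical character as the oxygen lets go. The barrier should therefore come out somewhat under that of the parent. For the geometry, the forecaster pictured an open saddle point, in which the new carbon-carbon contact would still be long and the carbon-oxygen bond would be clearly stretched from its resting length. The forecaster argued that the substituent on C2 would push the structure toward the dissociative side, so that both distances should be somewhat lengthened. The forecaster judged that breaking and making would be advanced to a like degree, and it guessed a central transition state.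

Now the calculation, starting with the geometry. The optimised saddle point has a single imaginary frequency of 384i cm-1, and the path runs in one stage. For the new bond it shows a C6-C9 distance of 2.40 Å at the transition state, against a C6-C9 distance of 1.54 Å at the product end of the path. On this contact, the blind forecast of 2.30 Å for C6-C9 at the transition state is 0.10 Å shorter than the calculated value and counts as a hit. The bond to oxygen starts from an O1-C2 distance of 1.43 Å at the reactant end of the path and stands in the saddle point with an O1-C2 distance of 1.95 Å at the transition state. The forecast of 1.98 Å for O1-C2 is 0.03 Å longer than the calculated value and counts as a hit.

How far have the two bonds come? A word on definitions is needed here: the bond orders are of Wiberg's kind, in the IAO basis and the charges are IAO charges, at B3LYP-D3(BJ)/def2-SVP. The saddle point has C6-C9 with a bond order of 0.29 at the transition state and O1-C2 with a bond order of 0.40. In terms of progress, C6-C9 has covered 29% of the way to its product bond order, and O1-C2 has covered 56% of the way to its product bond order. By this measure breaking has come further than making, whereas the forecaster had expected the two to be advanced to a like degree. Furthermore, on average the two forming and breaking bonds stand at 43% of their change in bond order. As to where the saddle point lies along the path, the blind forecast that the transition state would be central holds: the transition state is central.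

The energy remains. The convention is this: what follows is free energy (low modes after Grimme, 1 M) at ωB97M-V/def2-TZVP on geometries from B3LYP-D3(BJ)/def2-SVP in the gas phase wherever nothing else is named, with each barrier counted from the minimum at the reactant end of the path. The product end of the path lies at a reaction energy of -16.8 kcal/mol in free energy (low modes after Grimme, 1 M) between the minima at the two ends of the path at ωB97M-V/def2-TZVP//B3LYP-D3(BJ)/def2-SVP in the gas phase. The climb to the saddle point comes out as a barrier of 30.7 kcal/mol in free energy (low modes after Grimme, 1 M) above the minimum at the reactant end of the path at ωB97M-V/def2-TZVP//B3LYP-D3(BJ)/def2-SVP in the gas phase. Set against that value, the blind forecast of 27.5 kcal/mol for the barrier in free energy (low modes after Grimme, 1 M) above the minimum at the reactant end of the path at ωB97M-V/def2-TZVP//B3LYP-D3(BJ)/def2-SVP in the gas phase lies 3.2 kcal/mol under the calculated value.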